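How high is the barrier of the step below, and in which kind of energy, level and medium is that height quoted?

In `CC[C:7](=[O:4])[CH:3]=[C:10]=[O:6].C[C:2]#[CH:1]>>CC[c:7]1[o:4][cH:1][c:2](C)[c:10](=[O:6])[cH:3]1`, C7 carries the ethyl group and the carbonyl oxygen O4, while C3 bears one hydrogen and links C7 to the ketene carbon C10, which holds O6. In the alkyne, C2 carries the methyl group and C1 its hydrogen. The bonds O4-C1 and C10-C2 form, C7-C3 rises to a double bond, C1-C2 drops from a triple to a double bond, and O4-C7 and C3-C10 each drop to a single bond. The drawn product holds a six-membered ring. As drawn, from left to right, this step is a [4+2] cycloaddition of an alpha-oxoketene with an alkyne to a 4H-pyran-4-one.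

The forecaster judged the alkyne a weak partner. The forecaster reasoned that the pairing of C2 with C10 and C1 with O4 was electronically the less natural one. It thought that this pairing also put the methyl group near a developing bond. From these points one would expect a barrier somewhat above that of a well-matched alkyne. The forecaster reasoned that the step would trade pi bonds of the alkyne and the ketene for sigma bonds. It expected the new conjugated ring to add to that gain, and the step should be exothermic.

Now the numbers. Unless something else is named, an energy here is an electronic energy at ωB97M-V/def2-TZVP on geometries from B3LYP-D3(BJ)/def2-SVP in the gas phase, and a barrier is counted from the separated molecules. The saddle point stands at a barrier of 25.5 kcal/mol in electronic energy above the separated molecules at ωB97M-V/def2-TZVP//B3LYP-D3(BJ)/def2-SVP in the gas phase. The blind forecast of 30.0 kcal/mol for the barrier in electronic energy above the separated molecules at ωB97M-V/def2-TZVP//B3LYP-D3(BJ)/def2-SVP in the gas phase came out 4.5 kcal/mol too high.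

Zero-point energy is the vibrational energy that a molecule keeps even at absolute zero. With that term the step has a barrier of 26.9 kcal/mol in electronic energy with zero-point energy above the separated molecules at ωB97M-V/def2-TZVP//B3LYP-D3(BJ)/def2-SVP in the gas phase. Enthalpy gives a barrier of 26.3 kcal/mol in enthalpy above the separated molecules at ωB97M-V/def2-TZVP//B3LYP-D3(BJ)/def2-SVP in the gas phase. The next kind of energy is free energy, which gives a barrier of 37.4 kcal/mol in free energy (harmonic, 1 atm) above the separated molecules at ωB97M-V/def2-TZVP//B3LYP-D3(BJ)/def2-SVP in the gas phase. The treatment of low modes then gives a barrier of 38.2 kcal/mol in free energy (low modes after Grimme, 1 atm) above the separated molecules at ωB97M-V/def2-TZVP//B3LYP-D3(BJ)/def2-SVP in the gas phase. A change of standard state brings a barrier of 35.5 kcal/mol in free energy (harmonic, 1 M) above the separated molecules at ωB97M-V/def2-TZVP//B3LYP-D3(BJ)/def2-SVP in the gas phase. With both choices in place the step has a barrier of 36.3 kcal/mol in free energy (low modes after Grimme, 1 M) above the separated molecules at ωB97M-V/def2-TZVP//B3LYP-D3(BJ)/def2-SVP in the gas phase.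

The geometries now stay fixed while the level changes. With the saddle point and the minima on both sides kept as optimised at B3LYP-D3(BJ)/def2-SVP, the barrier in electronic energy above the separated molecules in the gas phase comes to 16.8 kcal/mol at B3LYP-D3(BJ)/def2-SVP, 21.0 kcal/mol at B3LYP-D3(BJ)/def2-TZVP, 22.6 kcal/mol at ωB97X-D/def2-SVP and 25.5 kcal/mol at ωB97M-V/def2-TZVP. Against the geometry's own level, going from B3LYP-D3(BJ)/def2-SVP to B3LYP-D3(BJ)/def2-TZVP//B3LYP-D3(BJ)/def2-SVP, in electronic energy in the gas phase, raises the barrier, counted from the separated molecules, by 4.2 kcal/mol, and going from B3LYP-D3(BJ)/def2-SVP to ωB97X-D/def2-SVP//B3LYP-D3(BJ)/def2-SVP, in electronic energy in the gas phase, raises the barrier, counted from the separated molecules, by 5.8 kcal/mol.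

The continuum models of solvent come last. Going from the gas phase to a conductor-like polarizable continuum model of acetonitrile at B3LYP-D3(BJ)/def2-SVP, in electronic energy, raises the barrier, counted from the separated molecules, by 3.6 kcal/mol; going from the gas phase to the SMD (solvation model based on density) continuum model of acetonitrile at B3LYP-D3(BJ)/def2-SVP, in electronic energy, raises the barrier, counted from the separated molecules, by 3.6 kcal/mol. For the other solvent, going from the gas phase to a conductor-like polarizable continuum model of toluene at B3LYP-D3(BJ)/def2-SVP, in electronic energy, raises the barrier, counted from the separated molecules, by 1.9 kcal/mol; going from the gas phase to the SMD (solvation model based on density) continuum model of toluene at B3LYP-D3(BJ)/def2-SVP, in electronic energy, raises the barrier, counted from the separated molecules, by 2.1 kcal/mol.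

The step leads on to its product. The path ends with a reaction energy in electronic energy between the minima at the two ends of the path at ωB97M-V/def2-TZVP//B3LYP-D3(BJ)/def2-SVP in the gas phase that comes to -52.7 kcal/mol. The same geometries show a reaction energy in electronic energy between the minima at the two ends of the path at B3LYP-D3(BJ)/def2-SVP in the gas phase that comes to -57.2 kcal/mol. The free molecules have a reaction energy in electronic energy between the separate, relaxed molecules of the two sides at ωB97M-V/def2-TZVP//B3LYP-D3(BJ)/def2-SVP in the gas phase that comes to -55.8 kcal/mol. The blind forecast of -52.0 kcal/mol for the reaction energy in electronic energy between the separate, relaxed molecules of the two sides at ωB97M-V/def2-TZVP//B3LYP-D3(BJ)/def2-SVP in the gas phase came out 3.8 kcal/mol too high.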